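The forecaster thought of activation on first seeing `C=CC[N:4]=[N+:8]=[N-:1].C[C:2](C1CCC1)=[CH2:5]>>C=CC[N:4]1[N:8]=[N:1][CH2:5][C@:2]1(C)C1CCC1`.

The step drawn here, read from left to right, is a 1,3-dipolar cycloaddition of an azide to an alkene.

Partner A is `C=CC[N:4]=[N+:8]=[N-:1]`, which bears N1, N4 and N8, and partner B is `[CH2:5]=[C:2](C)C1CCC1`, which bears C2 and C5.

What must change in the drawing? Two bonds form, N4-C2 and N1-C5, and they close a ring of five atoms: N4, N8, N1, C5 and C2. N4 carries the allyl group, whose own double bond stands unchanged in the product. C2 carries a methyl group and a cyclobutyl group, and C5 is the methylene end of the alkene. C2-C5 drops to a single bond, and N4-N8 drops to a single bond.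

Was either partner activated, in the forecaster's eyes? The forecaster reasoned that partner B was a plain alkene with only alkyl groups on C2. It judged the allyl group on N4 to be an ordinary alkyl substituent, so it thought that partner A was unactivated as well.

How high should the barrier be? The forecaster inferred a figure for it from this unactivated pairing, counting from the weakly bound complex of the two molecules.

How should the two new bonds compare at the saddle point? The forecaster reasoned that C5 lay open to approach. It thought that the two groups on C2 would hinder approach there, so N4-C2 should stay long. It argued that those groups would push electron density toward C5. The terminal atom N1 should then be drawn to C5, and positive charge building at C2 should let N4-C2 remain stretched. The forecaster concluded that N1-C5 would be fairly advanced and that N4-C2 would be clearly longer.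

Where on the path should the saddle point sit? The forecaster reasoned that neither partner was strongly polarized, so the transition state should be central.

Does a single saddle point connect the two ends? The calculation locates one with a single imaginary frequency of 343i cm-1. Along the path the bonds change in one stage.

Which pair of frontier orbitals stands closest? The gap from the HOMO of partner B to the LUMO of partner A at B3LYP-D3(BJ)/def2-SVP, 5.9 eV, is smaller than the gap from the HOMO of partner A to the LUMO of partner B at B3LYP-D3(BJ)/def2-SVP, 7.6 eV.

What does it cost to bring the partners into their saddle-point shapes? The setting, unless another is named: free energy (harmonic, 1 atm), ωB97X-D/def2-TZVP//B3LYP-D3(BJ)/def2-SVP, the gas phase, with a barrier measured from the complex of the two partners. Each partner has to change shape on the way there. The electronic distortion energy of partner B at B3LYP-D3(BJ)/def2-SVP in the gas phase, 8.5 kcal/mol, is smaller than that of partner A, 22.1 kcal/mol.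

How high, then, is the climb in free energy? Keeping the structures of the saddle point and of the minima on both sides as B3LYP-D3(BJ)/def2-SVP gave them, the barrier in free energy (harmonic, 1 atm) above the complex of the two partners in the gas phase is 21.7 kcal/mol at B3LYP-D3(BJ)/def2-SVP, 26.2 kcal/mol at M06-2X/6-31G(d), 24.0 kcal/mol at PBE0-D3(BJ)/def2-TZVP, 26.8 kcal/mol at ωB97X-D/6-311+G(d,p) and 28.9 kcal/mol at ωB97X-D/def2-TZVP. The blind forecast of 27.0 kcal/mol for the barrier in free energy (harmonic, 1 atm) above the complex of the two partners at ωB97X-D/def2-TZVP//B3LYP-D3(BJ)/def2-SVP in the gas phase proved 1.9 kcal/mol too low, which counts as a hit.

What separates the two ends of the path? The calculation gives a reaction energy of -17.0 kcal/mol at ωB97X-D/def2-TZVP//B3LYP-D3(BJ)/def2-SVP in the gas phase, in free energy (harmonic, 1 atm), between the minima at the two ends of the path.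

Where do the two new bonds stand at the saddle point? The optimised structure has N4-C2 at 2.21 Å at the transition state. The forecast of 2.42 Å for N4-C2 proved 0.21 Å too long. At the methylene end the same structure has N1-C5 at 2.11 Å. The forecast of 2.10 Å for N1-C5 proved 0.01 Å too short, which counts as a hit. The path ends with N4-C2 at 1.48 Å at the product end of the path and N1-C5 at 1.48 Å.

How far along the path does the saddle point lie? The bond orders are of Wiberg's kind, in the IAO basis and the charges are IAO charges, at B3LYP-D3(BJ)/def2-SVP. The two forming bonds show an N4-C2 bond order of 0.27 at the transition state and an N1-C5 bond order of 0.39. In the azide chain and the alkene the saddle point has an N4-N8 bond order of 1.43, a C2-C5 bond order of 1.51 and an N8-N1 bond order of 2.04. N4-C2 has made 29% of its change in bond order, and N1-C5 has made 39% of its change in bond order. The step has a synchronicity of 0.86 at the transition state. On average the two forming bonds stand at 34% of their change in bond order at the transition state. The blind forecast that the transition state would be central does not hold: the saddle point is early.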